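Let me read the drawing before anything else. The reaction is `COC(=O)[N:2]=[N+:5]=[N-:7].FC(F)C[C:8]#[CH:6]>>COC(=O)[n:2]1[n:5][n:7][cH:6][c:8]1CC(F)F`. One partner is the azide `COC(=O)[N:2]=[N+:5]=[N-:7]`. The ester group sits right on N2, so a reacting atom carries it. N5 stands in the middle of the azide. N7 is its far end and bears no group. The other partner is the alkyne `[CH:6]#[C:8]CC(F)F`. C6 is the terminal carbon and bears a hydrogen. C8 is the internal carbon and bears a methylene. Two bonds must form. N2-C8 forms. N7-C6 forms. The product `COC(=O)n1nncc1CC(F)F` has a five-membered ring.

Now the one change. The trifluoromethyl member is `COC(=O)[N:2]=[N+:5]=[N-:7].FC(F)(F)C[C:8]#[CH:6]>>COC(=O)[n:2]1[n:5][n:7][cH:6][c:8]1CC(F)(F)F`. The azide stays as it was. The alkyne is now `[CH:6]#[C:8]CC(F)(F)F`. One hydrogen of the difluoromethyl group has become a fluorine. That carbon is joined to the methylene, two bonds from C8. It is neither a reacting atom nor next to one.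

What should such a remote change do? The forecaster reasoned that the ester group would make the azide electron-poor. It reasoned that donation from the alkyne into the azide would dominate the step. The forecaster expected an alkyne poorer in electrons to react a little more slowly. It thought both fluorinated groups would withdraw electrons through the methylene. The trifluoromethyl group should do so somewhat more strongly, the forecaster reasoned. The effect would be strongly attenuated over that distance. The forecaster expected the difluoromethyl member to have the marginally lower barrier. It concluded that the two barriers would be effectively the same.

Unless something else is named, barriers are counted from the separated molecules and given in electronic energy, in the gas phase, at ωB97M-V/def2-TZVP//B3LYP-D3(BJ)/def2-SVP. The blind forecast that the two barriers would come out about the same does not hold: the barrier in electronic energy above the separated molecules at ωB97M-V/def2-TZVP//B3LYP-D3(BJ)/def2-SVP in the gas phase for the difluoromethyl member, 18.9 kcal/mol, is lower than that for the trifluoromethyl member, 20.3 kcal/mol. The size of the gap: the blind forecast of 0.5 kcal/mol for the gap between the two barriers in electronic energy above the separated molecules at ωB97M-V/def2-TZVP//B3LYP-D3(BJ)/def2-SVP in the gas phase came out 0.9 kcal/mol too small. Member against member, the barrier in electronic energy above the separated molecules at ωB97M-V/def2-TZVP//B3LYP-D3(BJ)/def2-SVP in the gas phase of the difluoromethyl member lies 1.4 kcal/mol below that of the trifluoromethyl member.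

I turn to the two transition states. By bond order is meant the Wiberg bond order in the IAO basis, by charge the IAO charge, at B3LYP-D3(BJ)/def2-SVP. The transition state is early in both members. The fluorinated carbon hangs on the side of C8. I take N2-C8, then N7-C6, then the carbons. The two members are about the same in the mean share of their change in bond order that the two forming bonds have made, the charge on N7, the charge on C8 and the charge on C6, all at the transition state.

That leaves N2, the atom with the ester group. I set -0.24 e on N2 at the transition state of the difluoromethyl member beside -0.22 e on N2 at the transition state of the trifluoromethyl member.

How evenly do the two forming bonds change? The synchronicity at the transition state of the difluoromethyl member, 0.85, is smaller than that at the transition state of the trifluoromethyl member, 0.91.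

Where does the step end? The reaction energy in electronic energy between the separate, relaxed molecules of the two sides at ωB97M-V/def2-TZVP//B3LYP-D3(BJ)/def2-SVP in the gas phase for the trifluoromethyl member, -66.9 kcal/mol, and that for the difluoromethyl member, -67.2 kcal/mol, are about the same.

I close with the second set of barriers. The barrier in electronic energy above the separated molecules at B3LYP-D3(BJ)/def2-SVP in the gas phase for the difluoromethyl member, 11.5 kcal/mol, is lower than that for the trifluoromethyl member, 12.7 kcal/mol.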